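`CC/[N:2]=[CH:9]/[N:7](C)[C:3](C)=O`

What does replacing the hydrogen on C9 by a methoxymethyl group do to the barrier of the acetyl shift from N7 to N2 in this amidine? As drawn, N7 carries a methyl group and the acetyl group, N2 carries an ethyl group, and C9 stands between the two nitrogens with its double bond to N2. The hydrogen member is drawn as `CC/[N:2]=[CH:9]/[N:7](C)[C:3](C)=O>>CC[N:2](/[CH:9]=[N:7]/C)[C:3](C)=O`, and the methoxymethyl member as `CC/[N:2]=[C:9](\COC)[N:7](C)[C:3](C)=O>>CC[N:2](/[C:9](COC)=[N:7]/C)[C:3](C)=O`. The acetyl carbon C3 is the atom that moves: C3-N7 breaks and C3-N2 forms. In the same step C9-N2 drops to a single bond and N7-C9 rises to a double bond. The one change sits on C9. That carbon keeps all its neighbours, and it is bonded directly to both atoms that exchange C3. The methoxymethyl group places an ether oxygen one carbon away from C9.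

From the structures one would expect two assists from the methoxymethyl group. A carbon group on C9 should push N2 and N7 closer together, and that should bring the acetyl carbon within reach of both nitrogens with less distortion from the starting geometry. The forecaster reasoned that the methoxymethyl group would press against the ethyl group on N2 and the methyl group on N7. It expected this to raise the reactant relative to a transition state with the acyl group swung out of plane. The hydrogen member would have neither assist. The forecaster thought that the chain would lose conformational freedom in the ordered transition state, and it expected that loss to offset part of the two assists. The forecaster expected the methoxymethyl member to have the lower barrier, and it guessed a definite size for the gap.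

What follows is electronic energy at ωB97M-V/def2-TZVP on geometries from B3LYP-D3(BJ)/def2-SVP in the gas phase wherever nothing else is named, with each barrier counted from the reactant at its lowest located minimum. On the direction of the effect, the blind forecast that the methoxymethyl member would have the lower barrier holds: the barrier in electronic energy above the reactant at its lowest located minimum at ωB97M-V/def2-TZVP//B3LYP-D3(BJ)/def2-SVP in the gas phase for the hydrogen member, 41.6 kcal/mol, is higher than that for the methoxymethyl member, 31.9 kcal/mol. The blind forecast of 2.0 kcal/mol for the gap by which the methoxymethyl member would lie below the other, both barriers taken in electronic energy above the reactant at its lowest located minimum at ωB97M-V/def2-TZVP//B3LYP-D3(BJ)/def2-SVP in the gas phase, came out 7.7 kcal/mol too small. In the calculation, from the hydrogen member to the methoxymethyl member, the barrier in electronic energy above the reactant at its lowest located minimum at ωB97M-V/def2-TZVP//B3LYP-D3(BJ)/def2-SVP in the gas phase of the methoxymethyl member lies 9.7 kcal/mol below that of the hydrogen member.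

The group stands on C9, and the bonds to ask about next are the two at the acetyl carbon, C3-N2 and C3-N7. Bond orders are Wiberg bond orders in the IAO basis and charges are IAO charges, at B3LYP-D3(BJ)/def2-SVP. How far has each of these bonds come in the hydrogen member? C3-N2 and C3-N7 are about equally far along at the transition state of the hydrogen member. And in the methoxymethyl member? At the transition state of the methoxymethyl member, C3-N2 and C3-N7 are about equally far along. Where does the saddle point stand on the path from reactant to product? The transition state is central in both members. Three atoms carry the exchange, C3, N2 and N7, and the question for them is what the change on C9 does to their charges. Side by side, the two members are about the same in the mean share of their change in bond order that the two forming and breaking bonds have made, the charge on C3, the charge on N7, the charge on N2 and the synchronicity, all at the transition state.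

Where does the step end? Each step ends with the acetyl group on N2 and the double bond between C9 and N7, in `CCN(/C=N/C)C(C)=O` for the hydrogen member and `CCN(C(C)=O)/C(COC)=N/C` for the methoxymethyl member. For the two ends of each step, the reaction energy in electronic energy between the separate, relaxed molecules of the two sides at ωB97M-V/def2-TZVP//B3LYP-D3(BJ)/def2-SVP in the gas phase for the hydrogen member, -0.5 kcal/mol, and that for the methoxymethyl member, -1.2 kcal/mol, are about the same. One comparison remains, on the level that supplied the geometries: the barrier in electronic energy above the reactant at its lowest located minimum at B3LYP-D3(BJ)/def2-SVP in the gas phase for the methoxymethyl member, 30.8 kcal/mol, is lower than that for the hydrogen member, 40.8 kcal/mol.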